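`CO[CH:9](OC)[C:1](=[O:8])[N-:3][N+:2](C)(C)C`

Look at the bonds you have to make and break: C9-N3 has to form, while C9-C1 and N3-N2 have to break, in `CO[CH:9](OC)[C:1](=[O:8])[N-:3][N+:2](C)(C)C>>CO[CH:9](OC)[N:3]=[C:1]=[O:8].C[N:2](C)C`. The step drawn here, read from left to right, is a Curtius-type rearrangement of an N-acyl aminimide, the carbon group passing from the acyl carbon to nitrogen as the tertiary amine leaves. What do you have on the left? You have one molecule, neutral overall, with a formal positive charge on N2 and a formal negative charge on N3, and these two nitrogens are bonded directly to each other. N2 carries three methyl groups besides N3. N3 has two neighbours, N2 and the acyl carbon C1. C1 holds a double bond to O8 and a single bond to C9. And C9? It bears one hydrogen and two methoxy groups. What do you have on the right? You have two neutral molecules. One is trimethylamine, with the three methyl groups on N2 and no formal charge on that nitrogen. The other is an isocyanate: C9-N3 is the new bond, C1-N3 rises to a double bond, and C1 has two neighbours, N3 and O8, each joined to it by a double bond. N3 now bears C9 and C1 and no formal charge.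

Both barriers start from the reactant at its lowest located minimum; B3LYP-D3(BJ)/def2-SVP is the level of geometries, harmonic frequencies and energies alike; the gas is ideal, 1 atm, 298.15 K; in this class one molecule passes through the saddle point. A Gibbs free energy of activation adds to the electronic barrier the changes in zero-point energy, thermal enthalpy and, times minus the temperature, entropy. For this step the calculation gives 25.4 kcal/mol in electronic energy and 21.1 kcal/mol in free energy: its correction is -4.3 kcal/mol. -1.7 kcal/mol is the entropy term by itself: translation and nearly all rotation of the single molecule carry through to the saddle point unchanged. With 33 of the class's steps counted the median correction is -5.8 kcal/mol; four in five range from -6.1 kcal/mol to -5.3 kcal/mol; the step told here lies over that range. The rule to carry over: electronic barrier less 5.8 kcal/mol gives the barrier in free energy, within 0.5 kcal/mol for at least four in five counted steps. The rule's answer for this step is 19.6 kcal/mol, the calculated barrier 21.1 kcal/mol; they part by 1.5 kcal/mol: outside the margin. On the same geometries the more reliable ωB97M-V/def2-TZVP gives this step an electronic barrier of 33.4 kcal/mol.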